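As drawn, the step reads `O=c1o[cH:8][cH:4][cH:7][cH:3]1.CO/[CH:2]=[CH:6]/C=O>>CO[C@H:2]1[C@@H:3]2C(=O)O[C@@H:8]([CH:4]=[CH:7]2)[C@@H:6]1C=O`. As drawn, from left to right, this step is a Diels-Alder reaction of a 2-pyrone with an alkene. The pyrone is a six-membered cyclic ester, with a ring oxygen and a ring carbonyl group. Of its four ring carbons that carry hydrogen, C8 is bonded to the ring oxygen and C3 to the carbonyl carbon, while C4 and C7 lie between them. The alkene has a methoxy group on C2 and a formyl group on C6, trans across its double bond. Each of the carbons C2, C3, C6 and C8 bears one hydrogen. The product side holds one bridged bicyclic lactone, `CO[C@@H:2]1[C@@H:6](C=O)[C@@H:8]2[CH:4]=[CH:7][C@H:3]1C(=O)O2`. Two bonds are new and none breaks: C3-C2 forms, joining the methoxy-bearing carbon to the carbon beside the carbonyl group, and C8-C6 forms, joining the formyl-bearing carbon to the carbon on the ring oxygen. C2-C6 drops to a single bond. In the alternating drawing of the pyrone, C3-C7 and C4-C8 drop to single bonds, and C7-C4 rises to a double bond. C3 and C8 are bridgeheads in the product, linked by three two-atom bridges: the ester carbon and oxygen, C7 and C4, and C2 and C6. Reaction energies are differences between the separate, relaxed molecules of the two sides; both levels are run on one set of geometries, from B3LYP-D3(BJ)/def2-SVP; electronic energies in the gas phase are used throughout. For this step the calculation gives a reaction energy of -13.7 kcal/mol at B3LYP-D3(BJ)/def2-SVP and of -20.2 kcal/mol at ωB97M-V/def2-TZVP; the shift is -6.5 kcal/mol. Within the class, over 317 counted steps, the same change of level shifts the reaction energy by -5.2 kcal/mol in the median, by -6.4 kcal/mol to -4.2 kcal/mol in eight of ten; this step, one of those counted, lies under that span. As to a further step of the class, the estimate of the reaction energy at ωB97M-V/def2-TZVP is the value at B3LYP-D3(BJ)/def2-SVP less 5.2 kcal/mol, allowing 1.2 kcal/mol, as far as that span reaches from the median; the margin tells how well the one level can stand in for the other in this class, not how accurate either is. Worked on this step, -13.7 kcal/mol less 5.2 kcal/mol makes -18.9 kcal/mol, where ωB97M-V/def2-TZVP gives -20.2 kcal/mol; the difference, 1.3 kcal/mol, is outside the margin.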